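Can you walk me through this step, from its structures to the number that goes with it, and tell me what margin to keep?

Let us start with the drawing, reactant on the left and product on the right: `CC(=O)OCC(=O)[N:3]=[S@@:7](C)[CH2:9][C:2](C)=[CH2:8]>>CC(=O)OCC(=O)[N:3]([CH2:8][C:2](C)=[CH2:9])[S:7]C`.

The step drawn here, read from left to right, is a [2,3] rearrangement of an allyl sulfilimine to an N-allyl sulfenamide.

On the left stands the sulfilimine. Its sulfur, S7, is a stereocentre as drawn: it carries a methyl group, a double bond to N3 and a single bond to C9. N3 bears an acetoxyacetyl group, attached through its carbonyl carbon. C9 is a methylene that links S7 to C2, and C2, which carries a methyl group, is joined by a double bond to the terminal methylene C8. Both C8 and C9 bear two hydrogens and no other group.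

On the right stands the sulfenamide, a neutral molecule in which the three-carbon unit is attached to nitrogen, and the sulfur, now with two single bonds, is no stereocentre. C8-N3 is the new bond on the product side. C9-S7 breaks, and C9 becomes the terminal methylene. C8-C2 drops to a single bond, and C2-C9 rises to a double bond. Between sulfur and nitrogen, the double bond of the left side is drawn as a single bond on the right.

The class is one in which one molecule becomes another; a reaction energy here is the product side's energy less the reactant side's, taken between the reactant and the product, each at its lowest located minimum; the geometries, the harmonic frequencies and the energies all come from one level, B3LYP-D3(BJ)/def2-SVP in the gas phase.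

A correction of +1.0 kcal/mol leads from this step's reaction energy of -26.8 kcal/mol in electronic energy to -25.8 kcal/mol with zero-point energy.

Every vibration keeps some energy even at absolute zero, its zero-point energy, and the correction is the change of that energy; as many molecules leave as entered, and what changes is how stiff the vibrations are.

Class aside, over 17,607 computed steps in which one molecule becomes another, none larger than 26 non-hydrogen atoms, 0.0 kcal/mol is the median correction, and from -0.9 kcal/mol to +1.9 kcal/mol lie four in five; without a class to go by, the rule by the count of molecules gives the estimate: the electronic reaction energy itself, with a margin of 1.9 kcal/mol.

In this one class 70 steps are counted: median correction +1.1 kcal/mol, four fifths of them between +0.6 kcal/mol and +1.3 kcal/mol; this step lies inside that range.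

On a further step of the class the estimate of the reaction energy with zero-point energy is its electronic reaction energy plus 1.1 kcal/mol, with a margin of 0.5 kcal/mol, that range's farthest reach from its median, which covers at least four in five of the counted steps; what the margin covers is the correction's spread, not the error of a reaction energy.

This step by the count of molecules: -26.8 kcal/mol unchanged, against -25.8 kcal/mol from the calculation, a gap of 1.0 kcal/mol, inside the count's margin of 1.9 kcal/mol.

By the class's median, -26.8 kcal/mol plus 1.1 kcal/mol, the estimate for this step is -25.7 kcal/mol: a gap of 0.1 kcal/mol to the computed -25.8 kcal/mol, inside the class's margin of 0.5 kcal/mol; on this step the class's rule is the closer of the two. Oxidised sulfur needs a larger basis than def2-SVP. With the geometries unchanged, a better level, ωB97M-V/def2-TZVP, gives this step an electronic reaction energy of -19.2 kcal/mol.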